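How high is the barrier of `Clc1c(c(ccc1)N1CCN(CCN(C[C:6]#[CH:3])[C@H]2CCc3nc(sc3C2)N)CC1)Cl.c1c(F)ccc(c1)C[N:4]=[N+:7]=[N-:9]>>N1(CCN(c2cccc(Cl)c2Cl)CC1)CCN([C@H]1CCc2c(C1)sc(N)n2)C[c:6]1[cH:3][n:4](Cc2ccc(F)cc2)[n:7][n:9]1`, and how long are the two forming bonds at the saddle point?

The forecaster thought that neither partner was activated. It reasoned that the benzyl group on the azide would act as a plain alkyl substituent and that the para fluorine would be too remote to matter. It judged that the alkyne would feel only a weak inductive pull from the methylene bearing the tertiary amine, with no conjugation. The forecaster expected a barrier close to that of a simple alkyl azide with a simple alkyne. The forecaster reasoned that the cost of bending azide and alkyne away from linearity would dominate that barrier. The forecaster pictured the large substrate folding around the fluorobenzyl ring at the saddle point, and it expected dispersion contact between the rings and the piperazine chain to win back part of that cost.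

For the geometry, a strong driving force should give an early transition state with both forming bonds long. The forecaster reasoned that unhindered C3 would favour a slightly more advanced approach at that end. It argued that N9 would be just as unhindered and the more exposed end of the dipole, while C6 would carry the substituent. The forecaster concluded that these effects would nearly cancel, with C6-N9 marginally shorter than C3-N4.

As drawn, C3 is the terminal carbon of the alkyne and C6 the internal one, which bears the methylene. N4 is the azide nitrogen bearing the fluorobenzyl group, and N9 is the terminal azide nitrogen. Two bonds form, C3-N4 and C6-N9. The product carries a triazole ring of five atoms.

Read left to right, the step is a cycloaddition of an azide to a terminal alkyne that gives the 1,4-triazole.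

Both geometries and energies are those of the neural network potential OrbMol v2. The potential stands in for ωB97M-V/def2-TZVPD. A small network trained on related steps at the potential's target DFT level corrected geometries and energies alike.

Gas-phase electronic energy is meant, measured from the isolated molecules.

This step has a barrier of 15.4 kcal/mol, and the blind forecast of 17.0 kcal/mol for the barrier came out 1.6 kcal/mol too high. For the overall balance, the calculation arrives at a reaction energy of -79.5 kcal/mol, between the separated, relaxed molecules of the two sides. One starting conformer stands behind the barrier.

GFN2-xTB yielded charges and Wiberg bond orders. The two new bonds carry a C3-N4 bond order of 0.25 at the transition state and a C6-N9 bond order of 0.27. The alkyne unit has a C3-C6 bond order of 2.59. The azide unit shows an N4-N7 bond order of 1.46 beside an N7-N9 bond order of 2.07.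

The two new bonds measure C3-N4 at 1.35 Å at the path's end and C6-N9 at 1.36 Å at the product end of the path.

The bond on the terminal carbon has a C3-N4 length of 2.14 Å at the saddle point, and the forecast of 2.18 Å for C3-N4 proved 0.04 Å too long. For the bond on the internal carbon, the computed structure has C6-N9 measuring 2.16 Å at the transition state, and the guess of 2.16 Å for C6-N9 was right to the printed digit.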